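What is the barrier of this step, and how does the quoted value depend on the kind of energy and the level of theory?

In `C[Si](C)(C)C[N:1]=[N+:4]=[N-:7].C/[CH:2]=[CH:8]\C=O>>C[Si](C)(C)C[N:1]1[N:4]=[N:7][C@H:8](C=O)[C@@H:2]1C`, N1 carries the trimethylsilylmethyl group and N7 is the terminal nitrogen of the azide, while C2 bears a methyl group and C8 bears the aldehyde group. The bonds N1-C2 and N7-C8 form, C2-C8 and N1-N4 each drop to a single bond, and a ring of five atoms closes. The step drawn here, read from left to right, is a 1,3-dipolar cycloaddition of an azide to an alkene.

The forecaster reasoned that the aldehyde group should lower the barrier. It thought that the silylmethyl group on N1 should help further. It judged that the barrier would sit a little above that of a typical activated alkene since this alkene is cis-disubstituted. The forecaster reasoned that the step should release energy since two pi bonds give way to two new bonds. It reasoned that the ring and the lost conjugation of the aldehyde group with the double bond should temper this driving force.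

To set the terms, the level is ωB97M-V/def2-TZVP//B3LYP-D3(BJ)/def2-SVP in the gas phase, the energies are given in electronic energy and a barrier is counted from the separated molecules, unless something else is named. The calculation places the saddle point at a barrier of 15.3 kcal/mol in electronic energy above the separated molecules at ωB97M-V/def2-TZVP//B3LYP-D3(BJ)/def2-SVP in the gas phase. As to the height of this climb, the blind forecast of 22.0 kcal/mol for the barrier in electronic energy above the separated molecules at ωB97M-V/def2-TZVP//B3LYP-D3(BJ)/def2-SVP in the gas phase turned out 6.7 kcal/mol too high.

Now the kind of energy. With zero-point energy included, the saddle point stands at a barrier of 16.7 kcal/mol in electronic energy with zero-point energy above the separated molecules at ωB97M-V/def2-TZVP//B3LYP-D3(BJ)/def2-SVP in the gas phase. Enthalpy brings a barrier of 16.0 kcal/mol in enthalpy above the separated molecules at ωB97M-V/def2-TZVP//B3LYP-D3(BJ)/def2-SVP in the gas phase. Free energy brings a barrier of 30.2 kcal/mol in free energy (harmonic, 1 atm) above the separated molecules at ωB97M-V/def2-TZVP//B3LYP-D3(BJ)/def2-SVP in the gas phase.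

The treatment of low modes after Grimme gives each vibration an entropy between that of a harmonic oscillator and that of a free rotor, closer to the rotor the softer the vibration, while zero-point energy and enthalpy stay harmonic. This treatment yields a barrier of 30.8 kcal/mol in free energy (low modes after Grimme, 1 atm) above the separated molecules at ωB97M-V/def2-TZVP//B3LYP-D3(BJ)/def2-SVP in the gas phase. A change of standard state yields a barrier of 28.3 kcal/mol in free energy (harmonic, 1 M) above the separated molecules at ωB97M-V/def2-TZVP//B3LYP-D3(BJ)/def2-SVP in the gas phase. The low-mode counterpart is a barrier of 28.9 kcal/mol in free energy (low modes after Grimme, 1 M) above the separated molecules at ωB97M-V/def2-TZVP//B3LYP-D3(BJ)/def2-SVP in the gas phase.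

Turning to the level of theory, level after level on the same structures (the saddle point and the minima on both sides, from B3LYP-D3(BJ)/def2-SVP), the barrier in electronic energy above the separated molecules in the gas phase reads 9.0 kcal/mol at B3LYP-D3(BJ)/def2-SVP, 17.7 kcal/mol at B3LYP/6-31G(d), 17.7 kcal/mol at M06-2X/def2-TZVP and 15.3 kcal/mol at ωB97M-V/def2-TZVP. Set against the level of the geometries, in electronic energy in the gas phase, the change from B3LYP-D3(BJ)/def2-SVP to B3LYP/6-31G(d)//B3LYP-D3(BJ)/def2-SVP raises the barrier, counted from the separated molecules, by 8.7 kcal/mol. In the same comparison, in electronic energy in the gas phase, the change from B3LYP-D3(BJ)/def2-SVP to M06-2X/def2-TZVP//B3LYP-D3(BJ)/def2-SVP raises the barrier, counted from the separated molecules, by 8.7 kcal/mol.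

The step leads to the ring `C[C@H]1[C@@H](C=O)N=NN1C[Si](C)(C)C`. The path shows a reaction energy of -22.8 kcal/mol in electronic energy between the minima at the two ends of the path at ωB97M-V/def2-TZVP//B3LYP-D3(BJ)/def2-SVP in the gas phase. The same minima give a reaction energy of -15.5 kcal/mol in electronic energy between the minima at the two ends of the path at B3LYP-D3(BJ)/def2-SVP in the gas phase. The two sides give a reaction energy of -30.4 kcal/mol in electronic energy between the separate, relaxed molecules of the two sides at ωB97M-V/def2-TZVP//B3LYP-D3(BJ)/def2-SVP in the gas phase. The blind forecast of -18.0 kcal/mol for the reaction energy in electronic energy between the separate, relaxed molecules of the two sides at ωB97M-V/def2-TZVP//B3LYP-D3(BJ)/def2-SVP in the gas phase turned out 12.4 kcal/mol too high.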